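Across four halogen-bearing phenyl groups on one carbon of a ring-forming reaction, how high is the barrier, and which other computed quantity changes from member to member along with it?

The reaction, drawn for the 4-fluorophenyl member, is `CC[C:2]#[N+:1][CH2-:7].C[C:3]#[C:8]c1ccc(F)cc1>>CC[C:2]1=[N:1][CH2:7][C:3](C)=[C:8]1c1ccc(F)cc1`. One reactant, `CC[C:2]#[N+:1][CH2-:7]`, is the same in all four members. Its reacting part is the chain C2, N1, C7. C2 carries an ethyl group and a triple bond to N1, N1 carries a formal positive charge, and C7 is a methylene end with a formal negative charge. The other reactant, `C[C:3]#[C:8]c1ccc(F)cc1`, has a triple bond between C3 and C8. C3 carries a methyl group, and C8 carries the phenyl ring with its halogen. Two bonds form, C2-C8 and C7-C3, and each joins an end of the chain to one carbon of the triple bond. As drawn, no bond breaks outright.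

The product `CC[C:2]1=[N:1][CH2:7][C:3](C)=[C:8]1c1ccc(F)cc1` holds a new five-membered ring with one nitrogen atom in it. Going round that ring, one meets C2, N1, C7, C3 and C8. C8-C3, drawn triple in the reactant, stands as a double bond in the product. N1 now has a double bond to C2, a single bond to C7 and no formal charge. C2 keeps its ethyl group, C3 keeps its methyl group, and C8 keeps its phenyl ring, which places the halogen outside the new ring. The labels are shared: C2, N1, C7, C3 and C8 name the same atoms in all four members.

What differs from member to member? Only the group on C8, and C8 is itself one of the reacting atoms. The four varied reactants are `C[C:3]#[C:8]c1ccc(F)cc1`, `C[C:3]#[C:8]c1cccc(F)c1`, `C[C:3]#[C:8]c1ccccc1F` and `C[C:3]#[C:8]c1ccc(Cl)cc1`. In the 4-fluorophenyl and 4-chlorophenyl members the halogen stands on the ring carbon opposite the one bonded to C8, with two ring carbons between them on either side. In the 3-fluorophenyl member one ring carbon lies between the carbon bonded to C8 and the carbon with the fluorine. In the 2-fluorophenyl member those two carbons are neighbours. The drawings thus give two groupings that cross. Three members carry fluorine, each at its own place on the ring, and two members carry a halogen at the same place, with a different element there. The 4-fluorophenyl member belongs to both groupings. In every member the halogen is bonded to none of the reacting atoms.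

Three questions stand open. How high is the barrier in each member? Does the reaction energy shift from member to member along with it? And how far have the two new bonds come at the transition state, in distance and in bond order?

Energies come next. Read every energy as electronic energy at ωB97M-V/def2-TZVP on geometries from B3LYP-D3(BJ)/def2-SVP in the gas phase unless the sentence names something else, and every barrier as measured from the separated molecules. Setting neighbours side by side, the barrier in electronic energy above the separated molecules at ωB97M-V/def2-TZVP//B3LYP-D3(BJ)/def2-SVP in the gas phase for the 4-fluorophenyl member, 9.5 kcal/mol, and that for the 3-fluorophenyl member, 8.6 kcal/mol, are about the same. For the remaining pair of members, the barrier in electronic energy above the separated molecules at ωB97M-V/def2-TZVP//B3LYP-D3(BJ)/def2-SVP in the gas phase for the 2-fluorophenyl member, 8.2 kcal/mol, and that for the 4-chlorophenyl member, 9.0 kcal/mol, are about the same. Those four values leave a range of 1.3 kcal/mol between the lowest and the highest value of the barrier in electronic energy above the separated molecules at ωB97M-V/def2-TZVP//B3LYP-D3(BJ)/def2-SVP in the gas phase in the series.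

Now the reaction energy: what separates the reactants from the ring product in each member? Ring closure in the calculation comes with a reaction energy of -94.6 kcal/mol in electronic energy between the separate, relaxed molecules of the two sides at ωB97M-V/def2-TZVP//B3LYP-D3(BJ)/def2-SVP in the gas phase for the 4-fluorophenyl member. Beside it stands a reaction energy of -94.9 kcal/mol in electronic energy between the separate, relaxed molecules of the two sides at ωB97M-V/def2-TZVP//B3LYP-D3(BJ)/def2-SVP in the gas phase for the 3-fluorophenyl member. Next in the fluorine group comes a reaction energy of -95.8 kcal/mol in electronic energy between the separate, relaxed molecules of the two sides at ωB97M-V/def2-TZVP//B3LYP-D3(BJ)/def2-SVP in the gas phase for the 2-fluorophenyl member. The chlorine-bearing ring closes with a reaction energy of -94.7 kcal/mol in electronic energy between the separate, relaxed molecules of the two sides at ωB97M-V/def2-TZVP//B3LYP-D3(BJ)/def2-SVP in the gas phase for the 4-chlorophenyl member.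

The same members can now be read at the transition state. What distances separate the atoms of the two new bonds there? In the optimised structures, C2-C8 at the transition state of the 4-fluorophenyl member, 2.46 Å, and C7-C3, 2.48 Å, are about the same. Turning to the neighbouring fluorine placement, C2-C8 at the transition state of the 2-fluorophenyl member, 2.49 Å, and C7-C3, 2.48 Å, are about the same. The remaining two members have lengths of 2.47 Å for C2-C8 and 2.47 Å for C7-C3 at the transition state of the 3-fluorophenyl member and lengths of 2.47 Å for C2-C8 and 2.47 Å for C7-C3 at the transition state of the 4-chlorophenyl member.

Distance is one measure of a forming bond, and bond order is another. How far has each new bond come toward its value in the product? Here the bond orders are of Wiberg's kind, in the IAO basis, at B3LYP-D3(BJ)/def2-SVP. The transition state is early in all four members. Member by member, C2-C8 has covered 16% of the way to its product bond order at the transition state of the 4-fluorophenyl member, and C7-C3 has covered 21% of the way to its product bond order. C2-C8 has covered 15% of the way to its product bond order at the transition state of the 3-fluorophenyl member, and C7-C3 has covered 21% of the way to its product bond order. Then C2-C8 has covered 16% of the way to its product bond order at the transition state of the 2-fluorophenyl member, and C7-C3 has covered 21% of the way to its product bond order. Then, for the chlorine-bearing ring, C2-C8 has covered 16% of the way to its product bond order at the transition state of the 4-chlorophenyl member, and C7-C3 has covered 21% of the way to its product bond order.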